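Groups on and next to the reacting atoms can be read straight from the drawn reaction, `C[C:9](=[O:5])[N:1](C)[SiH2:7]c1c(F)c(F)c(F)c(F)c1F>>C/[C:9]([O:5][SiH2:7]c1c(F)c(F)c(F)c(F)c1F)=[N:1]\C`. The step drawn here, read from left to right, is a 1,3-shift of a silyl group from nitrogen to oxygen. In the reactant, N1 carries three groups: a methyl group, the carbonyl carbon C9 and the silicon atom Si7. C9 belongs to an acetyl group, so it bears a methyl group and a double bond to O5 besides its single bond to N1. O5 is bonded to C9 alone. Si7 bears two hydrogen atoms and a pentafluorophenyl ring, a six-membered carbon ring with a fluorine atom on each of the five carbons not bonded to silicon. No atom of either structure carries a formal charge, and the two structures are isomers. The four reacting atoms form a chain running Si7, N1, C9, O5. Si7-N1 breaks and Si7-O5 forms, so silicon ends on the oxygen terminus of that chain. Within the chain, N1-C9 rises to a double bond and C9-O5 drops to a single bond. In the product, `C/[C:9]([O:5][SiH2:7]c1c(F)c(F)c(F)c(F)c1F)=[N:1]\C`, O5 links C9 to Si7, and N1 bears its methyl group and the double bond to C9. Gas phase, electronic energies, barriers from the reactant at its lowest located minimum; the geometries come from B3LYP-D3(BJ)/def2-SVP. -1.0 kcal/mol: by so much this step's barrier moves from B3LYP-D3(BJ)/def2-SVP, 12.3 kcal/mol, to B3LYP-D3(BJ)/def2-TZVP, 11.3 kcal/mol. That move has a median of -0.5 kcal/mol in its class (185 steps computed alike) and runs from -0.9 kcal/mol to -0.2 kcal/mol in eight of ten: this step lies under the lower end of that span. Add the class's median to a barrier at B3LYP-D3(BJ)/def2-SVP: in eight of ten or more of these steps the sum lay within 0.4 kcal/mol of the barrier at B3LYP-D3(BJ)/def2-TZVP; on a next step of the class allow for as much. This step's own barriers, 12.3 kcal/mol at B3LYP-D3(BJ)/def2-SVP and 11.3 kcal/mol at B3LYP-D3(BJ)/def2-TZVP, differ by 1.0 kcal/mol; once the median is added the distance is 0.5 kcal/mol (the sum: 11.8 kcal/mol): outside the allowance. The 185 steps counted include this step.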